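Start with what is drawn. `O=[N+]([O-])c1cccc(-[n:1]2[n:5][n:4][c:2](-c3ccccc3)[n:6]2)c1>>O=[N+]([O-])c1cccc([N-:1][N+:6]#[C:2]c2ccccc2)c1.[N:5]#[N:4]` The left side is one five-membered ring, four nitrogens and one carbon. N1 carries a benzene ring with a nitro group in the meta position. C2 carries a plain phenyl group. N5, N4 and N6 carry no group at all. Going round the ring I read N1, N5, N4, C2, N6, and back to N1. The step drawn here, read from left to right, is a loss of dinitrogen from a 2,5-disubstituted tetrazole to a nitrile imine.

Now I mark the bonds. C2-N4 breaks. N1-N5 breaks. That cuts the ring in two places. N5 and N4 leave as a free molecule with a triple bond between them. The other fragment keeps N1, N6 and C2 in an open chain. I see a formal negative charge on N1 and a formal positive charge on N6 in that chain, and C2 and N6 share a triple bond there. The nitro-bearing ring stays on N1. The phenyl group stays on C2. Nothing on either benzene ring is drawn as changing.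

I need my terms fixed before any number. The level is B3LYP-D3(BJ)/def2-SVP in the gas phase and the energies are given in electronic energy, unless something else is named; a barrier is counted from the minimum at the reactant end of the path. Charges are IAO charges and bond orders are Wiberg bond orders in the IAO basis.

Two bonds have to break. Do they go together or one after the other? Along the path N1-N5 changes before C2-N4. Along the path the bonds change in one stage. Where does each bond reach the midpoint of its change? N1-N5 reaches half of its change at 28% of the stretch of the path in which the bonds change. C2-N4 reaches half of its change at 55% of that stretch.

Now the atoms. I look at N1 and N5 on the climb, with C2 and N4 beside them. At 25% of the stretch of the path in which the bonds change the electronic energy at B3LYP-D3(BJ)/def2-SVP in the gas phase is 25.5 kcal/mol above the minimum at the reactant end of the path, with C2-N4 at 1.40 Å (bond order 1.12), N1-N5 at 1.84 Å (0.69).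

Where does the transition state lie? The transition state comes at 60% of the stretch of the path in which the bonds change, and judged by how far the bond changes have come, the transition state is late. How high is the barrier? The calculation gives a barrier in electronic energy above the minimum at the reactant end of the path at B3LYP-D3(BJ)/def2-SVP in the gas phase that comes to 36.4 kcal/mol. Beside it stands a barrier in electronic energy above the minimum at the reactant end of the path at ωB97M-V/def2-TZVP//B3LYP-D3(BJ)/def2-SVP in the gas phase that comes to 44.8 kcal/mol.

I go back to the same four atoms, N1, N5, C2 and N4, at the saddle point. At 60% of the stretch of the path in which the bonds change the electronic energy at B3LYP-D3(BJ)/def2-SVP in the gas phase is 36.4 kcal/mol above the minimum at the reactant end of the path, with C2-N4 at 1.78 Å (bond order 0.53), N1-N5 at 2.22 Å (0.28). At 60% of that stretch the path is not yet at its end: the energy there lies 21.5 kcal/mol above the minimum at the product end of the path. The step as drawn has a reaction energy in electronic energy between the minima at the two ends of the path at B3LYP-D3(BJ)/def2-SVP in the gas phase that comes to 14.9 kcal/mol.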